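In `C[C@@H:4]1C(=O)[NH:9][CH2:1]1>>C[CH2:4]C(=O)[NH+:9]=[CH-:1]`, C4-H1 forms, C1-H1 breaks and C4-C1 breaks. The steps classed with this one are steps that start from one molecule, taken from two public data sets and computed anew; they share one pattern of bonds with it: a carbon-hydrogen bond forms, a carbon-carbon bond breaks, a carbon-hydrogen bond breaks and a carbon-nitrogen single bond becomes a double bond. Membership goes by the changing bonds and by which of them share an atom, not by what else the molecule bears; the largest member has 10 non-hydrogen atoms.

The reactant is a four-membered cyclic amide whose ring runs from C4 through the carbonyl carbon, N9 and C1 back to C4. C4 is a stereocentre; besides its two ring bonds it bears a methyl group and one hydrogen. C1 is a ring methylene bonded to N9 and C4, and it carries H1 and one further hydrogen. N9 carries one hydrogen and is bonded to the carbonyl carbon. In the step, H1 leaves C1 for C4 and the ring opens, and C1-N9 rises to a double bond. The product is an open chain in which C4 has become the methylene of a propanoyl group on N9, with H1 as one of its two hydrogens. N9 now bears a formal positive charge, and C1 bears a single hydrogen and a formal negative charge. At the saddle point, three of the four named atoms form a ring and the other lies outside it.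

On geometries from B3LYP-D3(BJ)/def2-SVP throughout: electronic energies in the gas phase, with barriers from the minimum at the reactant end of the path. This step's barrier is 85.7 kcal/mol at B3LYP-D3(BJ)/def2-SVP and 86.0 kcal/mol at ωB97M-V/def2-TZVP: it moves by +0.3 kcal/mol. Eight of ten of the 94 steps of its class computed alike show a move between +0.8 kcal/mol and +9.3 kcal/mol, with a median of +5.3 kcal/mol: this step lies under the lower end of that span. The rule to carry over to a next step of this class computed alike: barrier at B3LYP-D3(BJ)/def2-SVP plus the class's median gives the barrier at ωB97M-V/def2-TZVP, within 4.5 kcal/mol for eight of ten or more of the steps counted. This step's own barriers, 85.7 kcal/mol at B3LYP-D3(BJ)/def2-SVP and 86.0 kcal/mol at ωB97M-V/def2-TZVP, differ by 0.3 kcal/mol; once the median is added the distance is 5.0 kcal/mol (the sum: 91.0 kcal/mol): outside the allowance; here the barrier at B3LYP-D3(BJ)/def2-SVP taken as it is lies nearer than the sum. This step belongs to the 94 steps counted.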